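The step drawn as `[CH2:6]=[N+:5]=[N-:9].Fc1cc(F)cc([C:8]#[N:1])c1>>Fc1cc(F)cc([C:8]2=[N:1][N:9]=[N:5][CH2:6]2)c1` has to make two new bonds, C6-C8 and N9-N1, and in the drawing it breaks none. As drawn, from left to right, this step is a 1,3-dipolar cycloaddition of a diazo compound to a nitrile. Partner A is `[CH2:6]=[N+:5]=[N-:9]`, which bears N5, C6 and N9, and partner B is `[N:1]#[C:8]c1cc(F)cc(F)c1`, which bears N1 and C8. Inside the partners, C6-N5 drops to a single bond, C8-N1 is drawn triple on the left and double on the right, and N5-N9 is drawn double on both sides.

What sits on the reacting atoms? C6 is a methylene end carrying two hydrogens. C8 carries the benzene ring, whose two fluorine atoms stand meta to the ring carbon joined to C8. N1 and N9 bear no substituent on either side of the arrow. The new ring has five atoms, running C8, N1, N9, N5, C6 and back to C8.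

The drawing leaves several matters open. What are the distances between the reacting atoms at the saddle point? What has happened there to the bonds inside each partner? Which partner gives up electrons? How high is the barrier, and where does the step end?

The optimised saddle point has a single imaginary frequency of 415i cm-1. C6-C8 makes up 81% of the stretching of the two forming bonds in the imaginary mode, and N9-N1 makes up 19% of the stretching of the two forming bonds in the imaginary mode. The geometry at that point shows 2.03 Å for C6-C8 and 2.35 Å for N9-N1 at the transition state. For comparison, the product end of the path has a C6-C8 distance of 1.50 Å at the product end of the path and an N9-N1 distance of 1.44 Å.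

From here on, by bond order is meant the Wiberg bond order in the IAO basis, by charge the IAO charge, at B3LYP-D3(BJ)/def2-SVP. The saddle point carries a C6-C8 bond order of 0.43 at the transition state and an N9-N1 bond order of 0.25. Inside the partners, the same structure has a C6-N5 bond order of 1.22, a C8-N1 bond order of 2.45 and an N5-N9 bond order of 2.40. How far has each new bond come? C6-C8 stands at 42% of its change in bond order, and N9-N1 stands at 24% of its change in bond order. Placed on the path as a whole, this is an early transition state, and the path runs in one stage.

Which way does charge run at this point? Partner A has given up 0.21 e of charge at the transition state, and partner B has taken up 0.21 e of charge at the transition state. Among the frontier orbitals, the gap from the HOMO of partner B to the LUMO of partner A at B3LYP-D3(BJ)/def2-SVP, 6.4 eV, is larger than the gap from the HOMO of partner A to the LUMO of partner B at B3LYP-D3(BJ)/def2-SVP, 4.0 eV.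

How high is the climb to this structure? Unless something else is named, an energy here is an electronic energy at B3LYP-D3(BJ)/def2-TZVP on geometries from B3LYP-D3(BJ)/def2-SVP in the gas phase, and a barrier is counted from the complex of the two partners. Keeping the structures of the saddle point and of the minima on both sides as B3LYP-D3(BJ)/def2-SVP gave them, the barrier in electronic energy above the complex of the two partners in the gas phase is 22.0 kcal/mol at B3LYP-D3(BJ)/def2-SVP, 24.2 kcal/mol at M06-2X/6-311+G(d,p), 24.1 kcal/mol at ωB97M-V/def2-TZVP, 24.2 kcal/mol at ωB97X-D/6-311+G(d,p) and 23.5 kcal/mol at B3LYP-D3(BJ)/def2-TZVP. And the other end of the step? The path closes with a reaction energy in electronic energy between the minima at the two ends of the path at B3LYP-D3(BJ)/def2-TZVP//B3LYP-D3(BJ)/def2-SVP in the gas phase that comes to -6.7 kcal/mol. With the geometries unchanged, a better level, ωB97M-V/def2-TZVP, gives this step a reaction energy of -13.8 kcal/mol.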